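The bonds to make and break, for my notes, in `C[C@@:5]1(C(F)(F)F)[CH2:4][O:7][C:6]1=O>>C[C:5](C(F)(F)F)=[CH2:4].O=[C:6]=[O:7]`: C5-C6 and C4-O7 break, and no bond forms between atoms that start apart. The step drawn here, read from left to right, is a loss of carbon dioxide from a beta-lactone ([2+2] cycloreversion to an alkene). The reactant is a four-membered ring, read round as C5, C4, O7, C6. C4 is a methylene carbon with two hydrogens, joined to C5 and to O7. O7 is the ring oxygen, joined to C4 and to C6. C6 is the carbonyl carbon: it carries a double-bonded oxygen outside the ring and is joined to O7 and to C5. C5 has four carbon neighbours: C4, C6, a methyl group and a trifluoromethyl group. It is the one stereocentre drawn. The two bonds that break, C5-C6 and C4-O7, share no atom: they are opposite edges of the ring. The other two ring bonds, C5-C4 and O7-C6, stay in place. Neither the methyl group nor the trifluoromethyl group changes any bond, and no hydrogen moves. On the right of the arrow the ring is gone and there are two molecules. In the alkene `[CH2:4]=[C:5](C)C(F)(F)F`, C5-C4 rises to a double bond, with C5 still bearing the methyl and trifluoromethyl groups and C4 now a terminal methylene. In carbon dioxide `O=[C:6]=[O:7]`, O7-C6 rises to a double bond, and C6 bears two double-bonded oxygens. The geometries come from B3LYP-D3(BJ)/def2-SVP; the barriers, electronic energies in the gas phase, count from the reactant at its lowest located minimum. The barrier of this step: 40.8 kcal/mol at B3LYP/def2-SVP; 40.2 kcal/mol at B3LYP-D3(BJ)/def2-SVP; the move, -0.6 kcal/mol. Eight of ten of the 166 steps of its class computed alike show a move between -1.3 kcal/mol and -0.5 kcal/mol, with a median of -0.8 kcal/mol: this step lies inside that span. The barrier at B3LYP/def2-SVP with the class's median added came within 0.5 kcal/mol of the barrier at B3LYP-D3(BJ)/def2-SVP in eight of ten or more of these steps: allow for as much on a next step of the class. This step's own sum, 40.0 kcal/mol, misses its barrier at B3LYP-D3(BJ)/def2-SVP by 0.2 kcal/mol: within the allowance.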